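What happens in this step, and what does its barrier come to in two kinds of calculation?

Take the reaction as drawn, `C[C:9]1=[C:5](C)[C@@H:3](C(F)(F)F)[C:2]1=O>>C[C:9](/[C:5](C)=[CH:3]\C(F)(F)F)=[C:2]=O`, and begin with what sits on the reacting atoms. As drawn, from left to right, this step is an electrocyclic ring opening of a cyclobutenone to a vinylketene.

C3 bears the trifluoromethyl group and one hydrogen, and it is the stereocentre of the reactant. C5 and C9 each bear a methyl group, and the ring double bond joins these two atoms. C2 bears the carbonyl oxygen and has no other substituent outside the ring. The reactant has a single ring of four carbon atoms. Around it the atoms run C2, C3, C5, C9 and back to C2, so the carbonyl carbon C2 has C3 as one neighbour and the alkene carbon C9 as the other, and the carbon with the trifluoromethyl group stands between C2 and C5.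

One bond breaks: C2-C3, a bond of the ring. No bond forms between atoms that were apart in the reactant; three ring bonds change their order instead. C2-C9 rises to a double bond. C5-C3 rises to a double bond. C9-C5 drops to a single bond.

The product `C[C:9](=[C:2]=O)/[C:5](C)=[CH:3]\C(F)(F)F` is open-chain, and two units in it are new. One is the ketene unit, in which C2 stands between C9 and the oxygen with a double bond to each. The other is the C5-C3 double bond, with C3 now bearing its hydrogen and the trifluoromethyl group, and that group on the same side of the double bond as C9. C3 has ceased to be a stereocentre.

Gas phase, electronic energies, barriers from the reactant at its lowest located minimum; the geometries come from B3LYP-D3(BJ)/def2-SVP. 29.3 kcal/mol at B3LYP/def2-SVP, 28.6 kcal/mol at B3LYP-D3(BJ)/def2-SVP: this step's barrier moves by -0.7 kcal/mol between the two. The 578 steps of its class computed alike show -0.5 kcal/mol in the median for that change, eight of ten between -1.3 kcal/mol and +0.1 kcal/mol: this step lies inside that span. Between B3LYP/def2-SVP and B3LYP-D3(BJ)/def2-SVP the class's median move is small, -0.5 kcal/mol: on a next step of this class computed alike it is the allowance that counts: 0.8 kcal/mol around the barrier at B3LYP/def2-SVP with the median added, as in eight of ten or more of these steps. Held against this step: the sum, 28.8 kcal/mol, lies 0.2 kcal/mol from the barrier at B3LYP-D3(BJ)/def2-SVP, 28.6 kcal/mol: inside the allowance.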